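What happens to the bonds in the step `COC(=O)[N-:4][N+:1](C)=[CH2:3].C[Se][CH:9]=[CH2:6]>>COC(=O)[N:4]1[N:1](C)[CH2:3][CH2:6][C@@H:9]1[Se]C`, what is its barrier at each of two levels of theory, and what does that say for a next step of its class? As drawn, from left to right, this step is a 1,3-dipolar cycloaddition of an azomethine imine to an alkene.

C3-C6 and N4-C9 are the two bonds to be made. No bond is lost outright: C3-N1 drops to a single bond, and C6-C9 drops to a single bond. The azomethine imine `[CH2:3]=[N+:1](C)[N-:4]C(=O)OC` is an open chain of three reacting-end atoms, C3, N1 and N4. C3 is a methylene end, double-bonded to N1. N1 carries a methyl group and the formal positive charge. N4, single-bonded to N1, carries the formal negative charge and a methoxycarbonyl group, joined through its carbonyl carbon. The alkene `[CH2:6]=[CH:9][Se]C` has two alkene carbons: C6 is a methylene end, and C9 bears one hydrogen and a selenium atom, whose other substituent is a methyl group. Neither partner has a ring. The carbon end C3 of the azomethine imine is joined to C6, and the nitrogen end N4 is joined to C9, the carbon that bears selenium. N1 and N4 remain bonded to each other. The product `COC(=O)[N:4]1[C@@H:9]([Se]C)[CH2:6][CH2:3][N:1]1C` is neutral, and what is new in it is a five-membered ring of N4, N1, C3, C6 and C9, in which C9 is a stereocentre bearing the selenium group. The saddle point of this step has the exo shape.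

Gas phase, electronic energies, barriers from the complex of the two partners; the geometries come from B3LYP-D3(BJ)/def2-SVP. Counted from the separated molecules this step's barrier at B3LYP-D3(BJ)/def2-SVP is 1.5 kcal/mol: the two first bind to a complex 8.7 kcal/mol below them, and it is from that complex that the climb to the saddle point starts; so the barriers here count from it. One caution: in a basis of this size each partner borrows the other's basis functions once the two are close, which lowers the complex and the transition state by a few kcal/mol against the separated molecules (basis-set superposition). +3.8 kcal/mol: by so much this step's barrier moves from B3LYP-D3(BJ)/def2-SVP, 10.2 kcal/mol, to ωB97M-V/def2-TZVP, 14.0 kcal/mol. Of its class 133 steps are computed alike: for them that move has a median of +3.7 kcal/mol, and eight of ten lie between +2.5 kcal/mol and +4.4 kcal/mol: this step lies inside that span. What to allow for on a next step of this class computed alike: 1.2 kcal/mol around the barrier at B3LYP-D3(BJ)/def2-SVP with the class's median added, as in eight of ten or more of these steps. On this step itself 10.2 kcal/mol with the median added gives 13.9 kcal/mol, 0.1 kcal/mol from the 14.0 kcal/mol at ωB97M-V/def2-TZVP: within that allowance; with nothing added the two barriers lie 3.8 kcal/mol apart; this step is itself among the 133 steps counted.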